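`Cl[C:4]1=[CH:7][C@@H:8](c2ccccc2)[N:1]=[N:5][CH2:3]1>>Cl[C:4](/[CH:7]=[CH:8]/c1ccccc1)=[CH2:3].[N:1]#[N:5]`

`COC(=O)O[C:4]1=[CH:7][C@H:8](c2ccccc2)[N:1]=[N:5][CH2:3]1>>COC(=O)O[C:4](/[CH:7]=[CH:8]/c1ccccc1)=[CH2:3].[N:1]#[N:5]`

Read from left to right, both reactions drawn here are of one class: each is a retro-Diels-Alder loss of dinitrogen from a 3,6-dihydropyridazine to a diene.

The chloro member and the methoxycarbonyloxy member share one ring skeleton and one set of atom labels. Each reactant is a six-membered ring with two adjacent nitrogen atoms linked by a double bond and with one carbon-carbon double bond. Going round the ring, N1 is bonded to C8, which carries a phenyl group and a hydrogen; C8 is bonded to C7, a ring carbon with one hydrogen; C7 is double-bonded to C4; C4 is bonded to the methylene carbon C3; and C3 is bonded to N5, the partner of N1. Two bonds break, C8-N1 and C3-N5, and the drawing joins no pair of atoms that was apart. The remaining changes run along the ring: C8-C7 rises to a double bond, C4-C3 rises to a double bond, C7-C4 drops to a single bond, and N5-N1 rises to a triple bond. The one group that differs is the substituent on C4: a chlorine atom in the chloro member, and a methoxycarbonyloxy group bound through an oxygen atom in the methoxycarbonyloxy member. C4 keeps all three of its neighbours, and it stands next to C3, an atom with a breaking bond. The products are dinitrogen and an open-chain diene, with the phenyl group on C8 and the varied group on C4, and with C4 and the phenyl group trans across C8-C7.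

No structure is optimised anew in the solvent model: the geometries are the gas-phase ones; the two barriers have one kind of zero: the reactant at its lowest located minimum; at 1.0 kcal/mol or less a gap counts as too close to call; every barrier below is an electronic energy at B3LYP-D3(BJ)/def2-SVP.

In the gas phase one finds a barrier of 7.1 kcal/mol for the chloro member and of 8.6 kcal/mol for the methoxycarbonyloxy member; the chloro member's is the lower by 1.5 kcal/mol.

In a conductor-like polarizable continuum model of toluene, the chloro member has a barrier of 7.4 kcal/mol and the methoxycarbonyloxy member one of 8.8 kcal/mol: the two lie 1.4 kcal/mol apart, and the chloro member has the lower barrier.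

With the change of medium the chloro member's barrier moves by +0.3 kcal/mol and the methoxycarbonyloxy member's by +0.2 kcal/mol; the methoxycarbonyloxy member's barrier less the chloro member's makes a gap of +1.5 kcal/mol before the change and of +1.4 kcal/mol after, a move of 0.1 kcal/mol.

With 315 pairs of 253 reactions of this class counted, a gap moves by 0.2 kcal/mol in the median where a barrier moves by 1.1 kcal/mol (sizes alone), and by 0.4 kcal/mol or less in eight pairs of ten; counted over the 144 pairs whose gap is called in the gas phase: the same order in the conductor-like model of toluene in 127, the other order in none, too close to call in 17; the count holds this pair too.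

If a further pair of this class is in question, the estimate of the gap in the conductor-like model of toluene is the gap in the gas phase, to within 0.4 kcal/mol in eight cases of ten; a single barrier is another matter: its median move, 1.1 kcal/mol, is at least twice the gap's, 0.2 kcal/mol; what is counted is how the change of medium carries through a pair, not the error of the continuum model.

Worked on this pair: a move of 0.1 kcal/mol, within the 0.4 kcal/mol that eight of ten keep; the chloro member has the lower barrier in the gas phase and in the conductor-like model of toluene alike: the order holds.

How often such an estimate holds was counted on some computed cases of the class; for further cases it may hold less often.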